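`CC(C)(C)C[CH2:6][c:9]1[n:2][o:7][c:5](=O)[o:1]1`

Start with what is drawn, and ask what it commits us to. C9 carries the alkyl chain through the methylene carbon C6, and the next carbon along that chain holds a tert-butyl group. C9 also sits in a five-membered ring with N2, O7, C5 and O1. N2 is bonded to O7, and C5 carries a carbonyl oxygen outside the ring. The reaction as drawn is `CC(C)(C)C[CH2:6][c:9]1[n:2][o:7][c:5](=O)[o:1]1>>CC(C)(C)C[CH2:6][N:2]=[C:9]=[O:1].O=[C:5]=[O:7]`. The step drawn here, read from left to right, is a loss of carbon dioxide from a dioxazolone to an isocyanate (the Lossen type).

What has to change? C6-N2 forms, while C6-C9, N2-O7 and C5-O1 break. C9-O1 rises to a double bond, and O7-C5 rises to a double bond.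

What should that cost? The forecaster assumed that the ring needs heating to fragment. It reasoned that the nitrogen-oxygen bond is the weakest link and that its stretching starts the process. The migration of the alkyl carbon was expected to keep pace with that stretching. The forecaster thought that a primary alkyl carbon gets no special stabilization as it migrates. It judged that a concerted reorganization of four bonds would remain demanding.

And what should the step release? The forecaster expected a strongly negative reaction energy. It reasoned that two cumulated double-bond systems form and that the weak nitrogen-oxygen bond disappears. The forecaster thought that carbon dioxide is an exceptionally stable small molecule.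

Any number needs its terms fixed first: energies are given in electronic energy at ωB97M-V/def2-TZVP//B3LYP-D3(BJ)/def2-SVP in the gas phase, unless something else is named, and a barrier is counted from the reactant at its lowest located minimum. How high is the saddle point, then? The calculation places it at a barrier of 42.1 kcal/mol in electronic energy above the reactant at its lowest located minimum at ωB97M-V/def2-TZVP//B3LYP-D3(BJ)/def2-SVP in the gas phase. The blind forecast of 38.0 kcal/mol for the barrier in electronic energy above the reactant at its lowest located minimum at ωB97M-V/def2-TZVP//B3LYP-D3(BJ)/def2-SVP in the gas phase lies 4.1 kcal/mol under the calculated value.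

How much of that figure belongs to the method? With the saddle point and the minima on both sides kept as optimised at B3LYP-D3(BJ)/def2-SVP, the barrier in electronic energy above the reactant at its lowest located minimum in the gas phase comes to 39.1 kcal/mol at B3LYP-D3(BJ)/def2-SVP, 38.6 kcal/mol at B3LYP-D3(BJ)/6-31G(d), 43.8 kcal/mol at M06-2X/6-311+G(d,p), 46.4 kcal/mol at PBE0-D3(BJ)/def2-SVP and 42.1 kcal/mol at ωB97M-V/def2-TZVP. Each can be set against the level of the geometries. Staying with the same functional, going from B3LYP-D3(BJ)/def2-SVP to B3LYP-D3(BJ)/6-31G(d)//B3LYP-D3(BJ)/def2-SVP, in electronic energy in the gas phase, moves the barrier, counted from the reactant at its lowest located minimum, by 0.5 kcal/mol, which counts as about the same. The next comparison changes the method: going from B3LYP-D3(BJ)/def2-SVP to M06-2X/6-311+G(d,p)//B3LYP-D3(BJ)/def2-SVP, in electronic energy in the gas phase, raises the barrier, counted from the reactant at its lowest located minimum, by 4.7 kcal/mol. In the last comparison, going from B3LYP-D3(BJ)/def2-SVP to PBE0-D3(BJ)/def2-SVP//B3LYP-D3(BJ)/def2-SVP, in electronic energy in the gas phase, raises the barrier, counted from the reactant at its lowest located minimum, by 7.4 kcal/mol.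

Where does the step lead? The path ends with a reaction energy of -38.6 kcal/mol in electronic energy between the minima at the two ends of the path at ωB97M-V/def2-TZVP//B3LYP-D3(BJ)/def2-SVP in the gas phase. The calculation also yields a reaction energy of -43.5 kcal/mol in electronic energy between the minima at the two ends of the path at B3LYP-D3(BJ)/def2-SVP in the gas phase. The step delivers a reaction energy of -34.7 kcal/mol in electronic energy between the separate, relaxed molecules of the two sides at ωB97M-V/def2-TZVP//B3LYP-D3(BJ)/def2-SVP in the gas phase. The blind forecast of -62.0 kcal/mol for the reaction energy in electronic energy between the separate, relaxed molecules of the two sides at ωB97M-V/def2-TZVP//B3LYP-D3(BJ)/def2-SVP in the gas phase lies 27.3 kcal/mol under the calculated value.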